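`O=[N+]([O-])c1cccc([C:3]2=[CH:2][CH:4]=[CH:5][CH2:1][S:10](=O)(=O)[CH2:6]2)c1`

Bonds to track: C1-S10 and C6-S10 both have to break, and nothing new has to join to the sulfur: `O=[N+]([O-])c1cccc([C:3]2=[CH:2][CH:4]=[CH:5][CH2:1][S:10](=O)(=O)[CH2:6]2)c1>>O=[N+]([O-])c1cccc([C:3](/[CH:2]=[CH:4]\[CH:5]=[CH2:1])=[CH2:6])c1.O=[S:10]=O`.

Reading the left side, the ring has seven atoms: S10, C1, C5, C4, C2, C3 and C6. S10 carries two oxygens and has a methylene carbon on each side, C1 and C6. C1 is joined to C5, and C6 is joined to C3. C3 also bears the aryl ring with its nitro group, and that ring looks the same on both sides of the arrow. The ring as drawn has two double bonds, C2-C3 and C5-C4.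

The step drawn here, read from left to right, is a cheletropic loss of sulfur dioxide from a 2,7-dihydrothiepine 1,1-dioxide to a hexa-1,3,5-triene whose middle double bond is cis along the chain.

Now the carbon chain, reading the right side. C1-C5 rises to a double bond, C3-C6 rises to a double bond and C4-C2 rises to a double bond. C2-C3 drops to a single bond and C5-C4 drops to a single bond. S10 leaves with both its oxygens, and the six chain carbons end up with three double bonds and a methylene group at each end.

The saddle point and the minima on both sides were optimised at B3LYP-D3(BJ)/def2-SVP, and each other level here is a single point on those structures. Open questions for these notes: how high is the saddle point, what does the whole step cost, and how far apart do the levels put these numbers?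

What follows is electronic energy at B3LYP-D3(BJ)/def2-SVP in the gas phase wherever nothing else is named, with each barrier counted from the reactant at its lowest located minimum. The ring reaches the saddle point with a barrier of 21.2 kcal/mol in electronic energy above the reactant at its lowest located minimum at B3LYP-D3(BJ)/def2-SVP in the gas phase. The first single point gives a barrier of 35.1 kcal/mol in electronic energy above the reactant at its lowest located minimum at PBE0-D3(BJ)/def2-TZVP//B3LYP-D3(BJ)/def2-SVP in the gas phase. The second single point has a barrier of 37.1 kcal/mol in electronic energy above the reactant at its lowest located minimum at ωB97X-D/def2-TZVP//B3LYP-D3(BJ)/def2-SVP in the gas phase.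

Now the reaction energies. For the ring going to the triene and sulfur dioxide, the optimisation level has a reaction energy of 17.1 kcal/mol in electronic energy between the separate, relaxed molecules of the two sides at B3LYP-D3(BJ)/def2-SVP in the gas phase. The first single point gives a reaction energy of 31.0 kcal/mol in electronic energy between the separate, relaxed molecules of the two sides at PBE0-D3(BJ)/def2-TZVP//B3LYP-D3(BJ)/def2-SVP in the gas phase. The second single point has a reaction energy of 22.7 kcal/mol in electronic energy between the separate, relaxed molecules of the two sides at ωB97X-D/def2-TZVP//B3LYP-D3(BJ)/def2-SVP in the gas phase.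

Back to the barrier, level by level, in the same order. For the first single point, set against B3LYP-D3(BJ)/def2-SVP, PBE0-D3(BJ)/def2-TZVP//B3LYP-D3(BJ)/def2-SVP raises the barrier, counted from the reactant at its lowest located minimum, by 13.9 kcal/mol, both in electronic energy in the gas phase. For the second, set against B3LYP-D3(BJ)/def2-SVP, ωB97X-D/def2-TZVP//B3LYP-D3(BJ)/def2-SVP raises the barrier, counted from the reactant at its lowest located minimum, by 15.9 kcal/mol, both in electronic energy in the gas phase.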